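`CC/[CH:9]=[N+:1](/C)[O-:7].O=[N+]([O-])/[CH:2]=[CH:8]/C(F)(F)F`

Can you walk me through what happens when this nitrone meets this alkene, starting from the structures and ending at the energies?

Gladly, and we will take it slowly. Two bonds have to be made, C9-C8 and O7-C2, and the drawing of the reaction tells us where they go: `CC/[CH:9]=[N+:1](/C)[O-:7].O=[N+]([O-])/[CH:2]=[CH:8]/C(F)(F)F>>CC[C@@H:9]1[N:1](C)[O:7][C@@H:2]([N+](=O)[O-])[C@@H:8]1C(F)(F)F`. No atom is lost, so every atom on the left is found again on the right.

Take the two molecules in turn. In `CC/[CH:9]=[N+:1](/C)[O-:7]`, C9 carries an ethyl group and a hydrogen and is joined by a double bond to N1, which carries a methyl group and O7. N1 bears the positive formal charge and O7 the negative one. In `O=[N+]([O-])/[CH:2]=[CH:8]/C(F)(F)F`, C2 carries the nitro group, C8 carries the trifluoromethyl group, and a double bond joins C2 to C8.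

Now read across to the right-hand side. C9-C8 forms between the carbon bearing the ethyl group and the carbon bearing the trifluoromethyl group. O7-C2 forms between the oxygen and the carbon bearing the nitro group. C9-N1 drops to a single bond, C8-C2 drops to a single bond, and the formal charges on N1 and O7 are gone. The product `CC[C@H]1[C@@H](C(F)(F)F)[C@H]([N+](=O)[O-])ON1C` holds a ring of five atoms.

As drawn, from left to right, this step is a 1,3-dipolar cycloaddition of a nitrone to an alkene. On the path that the calculation follows, the reacting atoms form a ring of five atoms at the transition state, and the arrangement is endo, with the nitro group as the reference group.

Two conventions come next. The bond orders are of Wiberg's kind, in the IAO basis and the charges are IAO charges. Unless the sentence names something else, read every energy as electronic energy at B3LYP-D3(BJ)/def2-SVP in the gas phase and every barrier as measured from the complex of the two partners.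

Now walk along the path, and keep your eye on the pairs C9 with C8 and O7 with C2: the point at 25% of the stretch of the path in which the bonds change has an electronic energy at B3LYP-D3(BJ)/def2-SVP in the gas phase of 8.1 kcal/mol above the complex of the two partners, with 2.52 Å for C9-C8 (bond order 0.14), 2.35 Å for O7-C2 (0.14). The path runs in one stage.

How high is the barrier that has to be crossed? The climb comes out as a 12.3 kcal/mol barrier in electronic energy above the complex of the two partners at B3LYP-D3(BJ)/def2-SVP in the gas phase, next to a 15.8 kcal/mol barrier in electronic energy above the complex of the two partners at ωB97M-V/def2-TZVP//B3LYP-D3(BJ)/def2-SVP in the gas phase.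

Where does the transition state lie? 52% of the stretch of the path in which the bonds change lies before the transition state.

Is that transition state early or late? Early or late is judged here by the bond orders: on average the two forming bonds have come 38% of their way at the transition state (early under 40%, late over 60%), which makes it early; the place on the way, in per cent of the stretch, is a second measure.

Back to the same pairs, C9 with C8 and O7 with C2: the point at 52% of the stretch of the path in which the bonds change has an electronic energy at B3LYP-D3(BJ)/def2-SVP in the gas phase of 12.3 kcal/mol above the complex of the two partners, with 2.14 Å for C9-C8 (bond order 0.43), 2.08 Å for O7-C2 (0.35).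

From the point at 52% of that stretch the energy has 34.7 kcal/mol yet to fall to the minimum at the product end of the path. The step comes with a reaction energy that comes to -22.4 kcal/mol in electronic energy between the minima at the two ends of the path at B3LYP-D3(BJ)/def2-SVP in the gas phase.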